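What does it take to open this small sulfur ring? The step as drawn is `C[C:1]1=[CH:8][S:7][C@H:6]1c1ccoc1>>C/[C:1]([CH:8]=[S:7])=[CH:6]\c1ccoc1`.

The step drawn here, read from left to right, is a four-electron ring opening of a 2H-thiete.

Start with the left-hand structure. It has a four-membered ring made of one sulfur and three carbons. C1 carries a methyl group and is double-bonded to C8, which carries a hydrogen. C8 is bonded to S7, and S7 is bonded to C6. C6 carries a hydrogen and the furan ring, and it closes the ring through its bond to C1. C6 is a stereocentre in the reactant, and in the product it is a doubly bonded carbon.

Now compare the right-hand structure. One bond breaks: S7-C6. No new pair of atoms becomes bonded, and the ring is gone. C8-C1 drops to a single bond. C1-C6 rises to a double bond, and so does S7-C8, which leaves a carbon-sulfur double bond at the end of the chain. The methyl group and the furan ring stay on their carbons, next to the bonds that change.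

That leaves several things the drawing cannot tell a chemist. By bond order is meant the Wiberg bond order in the IAO basis, by charge the IAO charge, at B3LYP-D3(BJ)/def2-SVP. How long has the breaking bond become at the saddle point, and how far has it gone? Have the three neighbouring bonds moved with it? Does the sulfur pick up electrons as it leaves C6? Does everything happen in one event, or does the path pause on the way?

The path opens with S7-C6 at 1.91 Å at the reactant end of the path, and the saddle point has S7-C6 at 2.48 Å at the transition state. In terms of progress, S7-C6 stands at 51% of its change in bond order, with an S7-C6 bond order of 0.52. For the neighbouring bonds, the same structure has an S7-C8 bond order of 1.33, a C1-C6 bond order of 1.20 and a C8-C1 bond order of 1.60. The transition state is central, and the path has a single stage.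

On the sulfur side of the breaking bond, the calculation has S7 with a charge of 0.08 e at the reactant end of the path and S7 with a charge of -0.10 e at the transition state. The carbon side has C6 with a charge of -0.14 e at the reactant end of the path and C6 with a charge of -0.05 e at the transition state.

How high is the climb, then? Energies are given in electronic energy at ωB97X-D/def2-TZVP//B3LYP-D3(BJ)/def2-SVP in the gas phase and a barrier is counted from the reactant at its lowest located minimum, unless something else is named. The calculation gives a 24.2 kcal/mol barrier at ωB97X-D/def2-TZVP//B3LYP-D3(BJ)/def2-SVP in the gas phase, in electronic energy, above the reactant at its lowest located minimum.

Does the choice of solvent change that height? At B3LYP-D3(BJ)/def2-SVP, in electronic energy, the SMD (solvation model based on density) continuum model of toluene in place of the gas phase lowers the barrier, counted from the reactant at its lowest located minimum, by 1.4 kcal/mol. At B3LYP-D3(BJ)/def2-SVP, in electronic energy, the SMD (solvation model based on density) continuum model of acetonitrile in place of the gas phase lowers the barrier, counted from the reactant at its lowest located minimum, by 2.4 kcal/mol.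

And where does the open chain end up relative to the ring? The calculation arrives at a -6.1 kcal/mol reaction energy at ωB97X-D/def2-TZVP//B3LYP-D3(BJ)/def2-SVP in the gas phase, in electronic energy, between the reactant and the product, each at its lowest located minimum.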